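`CC(=O)O[C:6]1=[C:7](C)[CH2:5][O:2][C:8](=O)[CH2:1]1>>CC(=O)O[C:6]([C:7](C)=[CH2:5])=[CH2:1].O=[C:8]=[O:2]`

`C[C:7]1=[C:6](c2ccc(F)cc2)[CH2:1][C:8](=O)[O:2][CH2:5]1>>C[C:7]([C:6](c1ccc(F)cc1)=[CH2:1])=[CH2:5].O=[C:8]=[O:2]`

The pair shown is made of two reactions of a single class: each time, from left to right as drawn, a retro-hetero-Diels-Alder loss of carbon dioxide from a 3,6-dihydro-2-pyranone to a diene.

The group on C6 is the one change: an acetoxy group in the acetoxy member, a 4-fluorophenyl group in the 4-fluorophenyl member. On the left-hand side, each member has one molecule, a six-membered ring with one ring oxygen. Its ring atoms run C1, C6, C7, C5, O2, C8 and back to C1, with a carbonyl oxygen on C8 and a methyl group on C7. On the right-hand side, each member has two molecules: carbon dioxide, made up of C8, O2 and the carbonyl oxygen, and an open-chain diene with methylene ends C1 and C5 and inner carbons C6 and C7. Two ring bonds are gone, C1-C8 and C5-O2. C1-C6, C7-C5 and O2-C8 each rise to a double bond, and C6-C7 drops to a single bond.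

The changed group stays on C6 on both sides, joined through its oxygen in the acetoxy member and through a ring carbon in the 4-fluorophenyl member. C6 is itself an end of C1-C6 and of C6-C7. It is next to C1, which loses its bond to C8, and it is two bonds from C5, which loses its bond to O2.

The reaction energies compared are electronic ones, from the single level B3LYP-D3(BJ)/def2-SVP; right-hand side less left-hand side, taken between the separate, relaxed molecules of the two sides: that is either member's reaction energy; a difference of 1.0 kcal/mol or less is too close to call; above that, the lower reaction energy is the more negative or less positive one; reactants and products keep their gas-phase structures, and the solvent model is applied to these in a single-point calculation.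

The reaction energies in the gas phase are 4.3 kcal/mol (the acetoxy member) and 4.2 kcal/mol (the 4-fluorophenyl member): a difference of 0.1 kcal/mol, too close to call.

For the reaction energy in a conductor-like polarizable continuum model of acetonitrile the calculation returns 6.7 kcal/mol for the acetoxy member and 8.5 kcal/mol for the 4-fluorophenyl member; the difference comes to 1.8 kcal/mol, and the lower value belongs to the acetoxy member.

The 4-fluorophenyl member's reaction energy less the acetoxy member's equals the energy of an exchange on paper, in which the 4-fluorophenyl member's reaction runs forwards and the acetoxy member's backwards.

Between the gas phase and the conductor-like model of acetonitrile the shifts in reaction energy are +2.4 kcal/mol for the acetoxy member, +4.3 kcal/mol for the 4-fluorophenyl member; that takes the difference from -0.1 kcal/mol to +1.8 kcal/mol: a change of 1.9 kcal/mol.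

The count for this class covers 300 pairs built from 247 reactions: signs aside, the median is 3.2 kcal/mol for a reaction energy's shift and 0.5 kcal/mol for a difference's change, and 1.0 kcal/mol bounds the change in eight pairs out of ten; of 215 pairs with a lower member in the gas phase, that member is still the lower in the conductor-like model of acetonitrile in 198, the other one in 1, and the call is too close in 16; the pairs counted for the class include this pair.

For one more pair from the class, the difference in the gas phase is kept as the estimate in the conductor-like model of acetonitrile, with 1.0 kcal/mol either way covering eight cases out of ten; of the 215 ranked pairs the ranking survives in 198; single reaction energies are shifted at least twice as much, 3.2 kcal/mol against 0.5 kcal/mol in the median; the counts compare one setting with the other and give no verdict on the continuum model.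

For this pair the rule is off by 1.9 kcal/mol, a miss outside the 1.0 kcal/mol that covers eight pairs in ten; in the gas phase no lower member can be named, while in the conductor-like model of acetonitrile the acetoxy member lies lower.

How often such an estimate holds was counted on some computed cases of the class; for further cases it may hold less often.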